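What do people mean by "the barrier" of this step, when I keep seeing several numbers for one saddle point?

Let us take the step as drawn: `c1(-c2[nH]c(S(=O)(C)=O)nn2)ccc2cc(Br)c[n:3]c2c1.c1c(ccc(F)c1)[CH2:8][Br:6]>>c1([nH]c(nn1)S(C)(=O)=O)-c1cc2c(cc1)cc(c[n+:3]2[CH2:8]c1ccc(F)cc1)Br.[Br-:6]`. N3 is a ring nitrogen of a fused bicyclic heteroarene. It carries no hydrogen, and its two ring neighbours are a ring-fusion carbon and a carbon bearing one hydrogen, which is bonded in turn to the carbon that bears a bromine. C8 is a methylene group that holds Br6 and a fluorophenyl ring. N3-C8 forms and C8-Br6 breaks; in the product N3 has a formal positive charge and Br6 is a bromide ion.

The step is a halide displacement at carbon by the ring nitrogen of a pyridine-type heteroarene.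

Three questions are open. How high is the saddle point? What happens to that figure in another kind of energy? And what happens to it when the zero moves?

For what comes now, the scale is gas-phase electronic energy, from the separate molecules, where nothing else is named. A neural network potential named OrbMol v2 supplied both energies and geometries. On that convention the step has a 23.2 kcal/mol barrier, in electronic energy, above the isolated molecules. A single starting conformer underlies the barrier.

Now the kind of energy. The treatment of low modes after Grimme gives each vibration an entropy between that of a harmonic oscillator and that of a free rotor, the softer the vibration the closer to the rotor, while zero-point energy and enthalpy stay harmonic. Free energy (low modes after Grimme, at 298 K and 1 atm) instead of electronic energy lifts the barrier counted from the isolated molecules by 15.2 kcal/mol. The same saddle point carries a 38.4 kcal/mol barrier, in free energy, above the separate molecules.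

Then the zero. Two partners offer two candidates: the isolated molecules, or the minimum in which the two lie together as one pair. From the complex of the two partners the electronic barrier is 9.0 kcal/mol higher than from the isolated molecules. Counted that way, the saddle point stands at a 32.2 kcal/mol barrier, in electronic energy, above the complex of both partners. Its free-energy counterpart is a 32.8 kcal/mol barrier, in free energy, above the complex of the two partners. The potential approximates ωB97M-V in def2-TZVPD.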